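The reactant side as drawn is a single molecule, `O[NH:7][C:2](=[O:6])[CH:1]1[O:5][CH2:8]1`: a three-membered epoxide ring whose substituted carbon carries a carbonyl group, and that carbonyl carbon is bonded to the nitrogen of a hydroxylamine unit. The product side shows a ketene bearing the hydroxylamine nitrogen, `O[NH:7][CH:1]=[C:2]=[O:6]`, and formaldehyde, `[O:5]=[CH2:8]`. C1-N7 forms; N7-C2, C1-C8 and C1-O5 break. In the calculation, where the path ends, the product molecules lie side by side in one complex.

Bond by bond, the Wiberg order (IAO basis, at B3LYP-D3(BJ)/def2-SVP) at the reactant end of the path, then at the transition state, then at the product end: C1-N7 0.01, 0.54, 1.04; N7-C2 1.23, 0.81, 0.04; C1-C8 0.98, 0.49, 0.00; C1-O5 0.94, 0.23, 0.00; C1-C2 0.96, 1.21, 1.66; C2-O6 1.65, 1.82, 2.04; C8-O5 0.96, 1.52, 1.98.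

C1-O5 is the ring bond between the substituted epoxide carbon and the ring oxygen, N7-C2 the amide bond between the nitrogen and the carbonyl carbon; of the bonds that form or break, C1-O5, which breaks, has come furthest at the transition state, 76% of its change in bond order, and N7-C2, which breaks, least, 36%. A synchronicity of 1 would mean that the bonds that form or break (C1-N7, N7-C2, C1-C8 and C1-O5) have all gone through the same share of their change in bond order at the transition state; it is 0.86, and the bonds that only change their order are not counted in it.

Again reactant end, transition state, product end of the path: the labelled atoms' IAO charges, at B3LYP-D3(BJ)/def2-SVP, in e: N7 -0.13, -0.11, -0.23; C2 0.38, 0.42, 0.44; C1 0.02, -0.20, -0.25; C8 -0.05, 0.10, 0.15; O5 -0.37, -0.45, -0.35; O6 -0.49, -0.38, -0.29.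

C1 is the epoxide carbon that holds the carbonyl group in the reactant and the nitrogen in the ketene, and among the labelled atoms C1 has become more negative by 0.22 e on the way to the transition state, more than any other. C8 is the methylene carbon of the epoxide, bonded to the ring oxygen on both sides of the reaction and ending as the carbon of formaldehyde; on the way to the transition state C8 has become more positive by 0.15 e: the largest such shift among the labelled atoms. The Wiberg orders of an atom's own changing bonds, summed at the reactant end of the path, then at the transition state, then at the product end: C1 (C1-N7, C1-C8, C1-O5 and C1-C2): 2.89, 2.47, 2.70, with its lowest value at the transition state; C8 (C1-C8 and C8-O5): 1.94, 2.01, 1.98, with less than 0.10 between the three.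

For the migration of the nitrogen and the release of formaldehyde from the epoxide in this one step, the computed path has a barrier of 81.9 kcal/mol in electronic energy above the minimum at the reactant end of the path at ωB97M-V/def2-TZVP//B3LYP-D3(BJ)/def2-SVP in the gas phase.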